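What barrier belongs to the step `C[C:1]1([CH3:2])N[CH:9]=[C:5](O)[NH:6]1>>C[C-:1]1N[C@@H:9]([CH3:2])[C:5](O)=[NH+:6]1`, in which the bond C2-C9 has to form and the bond C1-C2 has to break? In this step, as in every member of its class, a carbon-carbon bond forms, a carbon-carbon bond breaks, a carbon-nitrogen single bond becomes a double bond and a carbon-carbon double bond becomes a single bond; the members are steps that start from one molecule, all from a public data set and recomputed here. For the class it counts which bonds change and which of them share an atom, nothing else in the molecule; no member has more than 9 non-hydrogen atoms. The reactant is a neutral five-membered ring of three carbons and two nitrogens. C1 stands between the unlabelled ring nitrogen and N6, and it carries two methyl groups, one of which is C2. The unlabelled nitrogen carries a hydrogen and joins C1 to C9. C9 bears one hydrogen and is double bonded to C5. C5 bears a hydroxyl group and is bonded to N6, which carries a hydrogen and closes the ring at C1. In the step, the methyl group C2 changes its carbon from C1 to C9, and C5-C9 drops to a single bond. New in the product is a stereocentre at C9, which bears a hydrogen and the methyl group C2. Also new are two formal charges: a negative one on C1, left with a single methyl group, and a positive one on N6, drawn doubly bonded to C5. These two charges cancel, and the product carries no net charge. Electronic energies in the gas phase, barriers from the minimum at the reactant end of the path; both levels on geometries from B3LYP-D3(BJ)/def2-SVP. +7.3 kcal/mol: by so much this step's barrier moves from B3LYP-D3(BJ)/def2-SVP, 80.1 kcal/mol, to ωB97M-V/def2-TZVP, 87.4 kcal/mol. Its class, 38 steps computed alike, has a median of +5.1 kcal/mol for that change, with eight of ten from +2.8 kcal/mol to +7.4 kcal/mol: this step lies inside that span. In eight of ten or more of these steps the class's median, added to the barrier at B3LYP-D3(BJ)/def2-SVP, gave the barrier at ωB97M-V/def2-TZVP to within 2.3 kcal/mol: on a next step of the class computed alike allow for that much. For this step the sum of 80.1 kcal/mol and the median is 85.2 kcal/mol; the barrier at ωB97M-V/def2-TZVP is 87.4 kcal/mol, 2.2 kcal/mol away, within the allowance; without the median the distance is 7.3 kcal/mol. The 38 steps counted include this step.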